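At the saddle point of `c1csc([C:2]#[N+:4][O-:3])c1.CS[C:1]#[CH:8]>>CS[c:1]1[c:2](-c2cccs2)[n:4][o:3][cH:8]1`, the reacting atoms form a ring of five: C2, N4 and O3 of the one molecule, C1 and C8 of the other. The step drawn here, read from left to right, is a 1,3-dipolar cycloaddition of a nitrile oxide to an alkyne. In `[O-:3][N+:4]#[C:2]c1cccs1`, C2 carries a thiophene ring and is joined to N4, which bears O3; N4 has a formal positive charge and O3 a formal negative one. In `[CH:8]#[C:1]SC`, C1 carries the methylthio group and C8 the terminal hydrogen. C2-C1 and O3-C8 are the two bonds that form. The product `CS[c:1]1[cH:8][o:3][n:4][c:2]1-c1cccs1` has a five-membered ring of C1, C2, N4, O3 and C8, with the thiophene ring on C2 and the methylthio group on C1.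

The saddle point and the minima on both sides were optimised at B3LYP-D3(BJ)/def2-SVP, and each further level in this discussion is a single point on those structures. Two questions are open. What barrier and what reaction energy does the geometry's own level give? And how far do those two numbers differ from one level to the next?

Energies are given in electronic energy at B3LYP-D3(BJ)/def2-SVP in the gas phase and a barrier is counted from the separated molecules, unless something else is named. For this pair of molecules the calculation arrives at a 9.1 kcal/mol barrier in electronic energy above the separated molecules at B3LYP-D3(BJ)/def2-SVP in the gas phase. Between the two sides stands a reaction energy that comes to -80.3 kcal/mol in electronic energy between the separate, relaxed molecules of the two sides at B3LYP-D3(BJ)/def2-SVP in the gas phase.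

The opening single point of the series yields a 14.6 kcal/mol barrier in electronic energy above the separated molecules at B3LYP/6-31G(d)//B3LYP-D3(BJ)/def2-SVP in the gas phase. Going from B3LYP-D3(BJ)/def2-SVP to B3LYP/6-31G(d)//B3LYP-D3(BJ)/def2-SVP, in electronic energy in the gas phase, raises the barrier, counted from the separated molecules, by 5.5 kcal/mol. For the two sides it returns a reaction energy that comes to -76.9 kcal/mol in electronic energy between the separate, relaxed molecules of the two sides at B3LYP/6-31G(d)//B3LYP-D3(BJ)/def2-SVP in the gas phase.

At the neighbouring single point the step has a 7.2 kcal/mol barrier in electronic energy above the separated molecules at B3LYP-D3(BJ)/6-31G(d)//B3LYP-D3(BJ)/def2-SVP in the gas phase. Going from B3LYP-D3(BJ)/def2-SVP to B3LYP-D3(BJ)/6-31G(d)//B3LYP-D3(BJ)/def2-SVP, in electronic energy in the gas phase, lowers the barrier, counted from the separated molecules, by 1.9 kcal/mol. The two sides stand at a reaction energy that comes to -84.9 kcal/mol in electronic energy between the separate, relaxed molecules of the two sides at B3LYP-D3(BJ)/6-31G(d)//B3LYP-D3(BJ)/def2-SVP in the gas phase.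

The series then passes to another name, and the step now has a 9.4 kcal/mol barrier in electronic energy above the separated molecules at PBE0-D3(BJ)/def2-SVP//B3LYP-D3(BJ)/def2-SVP in the gas phase. Going from B3LYP-D3(BJ)/def2-SVP to PBE0-D3(BJ)/def2-SVP//B3LYP-D3(BJ)/def2-SVP, in electronic energy in the gas phase, moves the barrier, counted from the separated molecules, by 0.3 kcal/mol: the two values count as about the same. For the two sides this single point returns a reaction energy that comes to -88.0 kcal/mol in electronic energy between the separate, relaxed molecules of the two sides at PBE0-D3(BJ)/def2-SVP//B3LYP-D3(BJ)/def2-SVP in the gas phase.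

The following single point keeps that name and changes the basis set, arriving at an 11.3 kcal/mol barrier in electronic energy above the separated molecules at PBE0-D3(BJ)/def2-TZVP//B3LYP-D3(BJ)/def2-SVP in the gas phase. Going from B3LYP-D3(BJ)/def2-SVP to PBE0-D3(BJ)/def2-TZVP//B3LYP-D3(BJ)/def2-SVP, in electronic energy in the gas phase, raises the barrier, counted from the separated molecules, by 2.2 kcal/mol. The two sides stand at a reaction energy that comes to -83.3 kcal/mol in electronic energy between the separate, relaxed molecules of the two sides at PBE0-D3(BJ)/def2-TZVP//B3LYP-D3(BJ)/def2-SVP in the gas phase.

The closing single point of the series yields a 12.9 kcal/mol barrier in electronic energy above the separated molecules at ωB97M-V/def2-TZVP//B3LYP-D3(BJ)/def2-SVP in the gas phase. Going from B3LYP-D3(BJ)/def2-SVP to ωB97M-V/def2-TZVP//B3LYP-D3(BJ)/def2-SVP, in electronic energy in the gas phase, raises the barrier, counted from the separated molecules, by 3.8 kcal/mol. For the two sides it returns a reaction energy that comes to -84.0 kcal/mol in electronic energy between the separate, relaxed molecules of the two sides at ωB97M-V/def2-TZVP//B3LYP-D3(BJ)/def2-SVP in the gas phase.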